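Look at the two molecules on the board today: `c1ccc([N-:2][N+:1]#[CH:6])cc1` and `CC(=O)O[CH:8]=[CH2:7]`. Take the one with the phenyl group: N2 bears that ring and is joined to N1, and N1 is joined to C6. In the other partner, the acetate group stands on C8, and C8 is joined by a double bond to the methylene end, C7. What has to happen? Each end of the chain, C6 and N2, must bond to one carbon of that double bond, and a ring of five atoms closes.

You can pair those ends in two ways. On the substituted carbon at nitrogen path, `c1ccc([N-:2][N+:1]#[CH:6])cc1.CC(=O)O[CH:8]=[CH2:7]>>CC(=O)O[C@H:8]1[N:2](c2ccccc2)[N:1]=[CH:6][CH2:7]1`, C6-C7 forms and N2-C8 forms. On the substituted carbon at carbon path, `c1ccc([N-:2][N+:1]#[CH:6])cc1.CC(=O)O[CH:8]=[CH2:7]>>CC(=O)O[C@H:8]1[CH:6]=[N:1][N:2](c2ccccc2)[CH2:7]1`, C6-C8 forms and N2-C7 forms. The atoms are the same and the partners are crossed: the carbon with the acetate group is bonded to N2 in one ring and to C6 in the other. On both paths C7 and C8 stay bonded, and that bond drops to a single bond, while N1-C6 drops from a triple to a double bond.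

Keep three questions in mind. How far apart are the reacting atoms at each transition state? How high is each barrier? And what do you find when you set the two saddle points side by side?

Begin with the geometries, where the reacting atoms form a ring of five atoms on each path. The optimised structure of the first pairing has 2.28 Å for C6-C7 and 2.55 Å for N2-C8 at the transition state of the substituted carbon at nitrogen path. Now the crossed pairing, where the calculation has 2.26 Å for C6-C8 and 2.43 Å for N2-C7 at the transition state of the substituted carbon at carbon path.

Before we talk about progress and charges, you need one convention: charges are IAO charges and bond orders are Wiberg bond orders in the IAO basis, at B3LYP-D3(BJ)/def2-SVP. Where do these saddle points stand along their paths? The transition state is early in both paths.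

Now for the heights. The level is ωB97M-V/def2-TZVP//B3LYP-D3(BJ)/def2-SVP in the gas phase, the energies are given in electronic energy and a barrier is counted from the separated molecules, unless something else is named. How high is each barrier? In the calculation, from the substituted carbon at nitrogen path to the substituted carbon at carbon path the barrier in electronic energy above the separated molecules at ωB97M-V/def2-TZVP//B3LYP-D3(BJ)/def2-SVP in the gas phase goes up by 3.7 kcal/mol, from 3.3 kcal/mol to 7.0 kcal/mol. That brings us to the verdict: the substituted carbon at nitrogen path is favoured over the substituted carbon at carbon path, of the paths computed.

What do you see when you compare the transition states atom by atom? Start at the chain's carbon end: C6 takes a new carbon neighbour on both paths. The charge on C6 at the transition state of the substituted carbon at nitrogen path, -0.12 e, and that at the transition state of the substituted carbon at carbon path, -0.12 e, are about the same. N2 also takes a new carbon neighbour, and it bears the phenyl group. For that atom, the charge on N2 at the transition state of the substituted carbon at nitrogen path, -0.22 e, is more negative than that at the transition state of the substituted carbon at carbon path, -0.19 e.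

Turn to the two carbons of the old double bond. The optimised structure has a charge of 0.05 e on C8 at the transition state of the substituted carbon at nitrogen path, beside a charge of -0.33 e on C7. The crossed pairing has a charge of 0.03 e on C8 at the transition state of the substituted carbon at carbon path, beside a charge of -0.30 e on C7.

What about the two finished rings? The reaction energy in electronic energy between the separate, relaxed molecules of the two sides at ωB97M-V/def2-TZVP//B3LYP-D3(BJ)/def2-SVP in the gas phase on the substituted carbon at carbon path, -68.2 kcal/mol, is higher than that on the substituted carbon at nitrogen path, -73.3 kcal/mol.

And how do the two barriers read with the method behind the geometries? The barrier in electronic energy above the separated molecules at B3LYP-D3(BJ)/def2-SVP in the gas phase on the substituted carbon at carbon path, 3.7 kcal/mol, is higher than that on the substituted carbon at nitrogen path, -1.4 kcal/mol.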